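Two bonds have to be made in `[CH:3]#[N+:8][NH-:5].Fc1ccc([CH:9]=[O:2])cc1>>Fc1ccc([C@@H:9]2[NH:5][N:8]=[CH:3][O:2]2)cc1`: C3-O2 and N5-C9 are the new bonds, while C3-N8 drops to a double bond and O2-C9 drops to a single bond.

As drawn, from left to right, this step is a 1,3-dipolar cycloaddition of a nitrile imine to a carbonyl group.

What does the nitrile imine bring? In `[CH:3]#[N+:8][NH-:5]` the heavy atoms form a chain of three, C3, N8 and N5. C3 carries one hydrogen and a triple bond to N8. N8 stands in the middle of the chain, carries the positive charge and is joined to N5 by a single bond. N5 carries the negative charge and one hydrogen. Each end of the chain thus bears a hydrogen and no other group.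

What does the carbonyl partner bring? The molecule `[O:2]=[CH:9]c1ccc(F)cc1` is a benzaldehyde with a fluorine para to the aldehyde group. Its carbonyl group consists of C9 and O2, joined by a double bond. C9 carries one hydrogen and the benzene ring, and O2 carries nothing further.

Which atom meets which? The carbon end of the chain, C3, bonds to the oxygen O2, and the nitrogen end, N5, bonds to the carbonyl carbon C9. At the saddle point the reacting atoms form a ring of five atoms.

What is new in the product? The structure `Fc1ccc([C@@H:9]2[NH:5][N:8]=[CH:3][O:2]2)cc1` holds a ring of five atoms, closed by the new bonds C3-O2 and N5-C9. Both formal charges are gone. C9 now bears four different groups and is drawn as a stereocentre.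

Barriers from the separated molecules, in electronic energy, in the gas phase, on geometries optimised at B3LYP-D3(BJ)/def2-SVP. 5.3 kcal/mol at B3LYP-D3(BJ)/def2-SVP, 7.7 kcal/mol at B3LYP-D3(BJ)/def2-TZVP: this step's barrier moves by +2.4 kcal/mol between the two. For that change the class's median is +2.9 kcal/mol over 39 steps computed alike; eight of ten lie between +2.4 kcal/mol and +4.7 kcal/mol; this step lies at the lower edge of that span. Add the class's median to a barrier at B3LYP-D3(BJ)/def2-SVP: in eight of ten or more of these steps the sum lay within 1.8 kcal/mol of the barrier at B3LYP-D3(BJ)/def2-TZVP; on a next step of the class allow for as much. For this step too the sum came within the allowance: 8.2 kcal/mol, 0.5 kcal/mol from its barrier at B3LYP-D3(BJ)/def2-TZVP; with nothing added the two barriers lie 2.4 kcal/mol apart; this step is one of the 39 steps counted.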